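Here is the step on our board: `CC[O:3][C@@:4]1(CC2CCC2)[N:9]=[N:5]1>>CC[O:3][C:4]CC1CCC1.[N:9]#[N:5]`.

Two bonds have to break, C4-N9 and C4-N5, and the drawing asks us to make no new bond between any pair of atoms. C4, N9 and N5 make up a three-membered ring in the reactant. N9 and N5 stay joined to each other: that link is drawn double in the ring and triple in the departing molecule. C4 carries two groups, an ethoxy group through O3 and a cyclobutylmethyl group, and it keeps both of them. Once the ring has gone, C4 has two bonds left. As drawn, from left to right, this step is a loss of dinitrogen from a diazirine to a carbene.

So what do we want to know? How high is the saddle point between these two ends? How much of that height depends on the level we use? And where do the two sides stand against each other?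

We locate the saddle point and the minima on both sides at B3LYP-D3(BJ)/def2-SVP, in the gas phase. Every other level in our discussion is a single point on those geometries. Let us fix our way of counting now: unless something else is named, barriers are counted from the reactant at its lowest located minimum and given in electronic energy, in the gas phase, at B3LYP-D3(BJ)/def2-SVP.

We begin with the dispersion term alone: at B3LYP-D3(BJ)/def2-SVP, in electronic energy, the D3(BJ) dispersion term moves the barrier, counted from the reactant at its lowest located minimum, by 0.2 kcal/mol: the two values count as about the same. Now we change functional and basis set at once, and with B3LYP-D3(BJ)/def2-SVP as the reference, M06-2X/def2-TZVP//B3LYP-D3(BJ)/def2-SVP gives a barrier, counted from the reactant at its lowest located minimum, that is 3.7 kcal/mol higher, in electronic energy in the gas phase. We repeat the move with another functional, and with B3LYP-D3(BJ)/def2-SVP as the reference, ωB97M-V/def2-TZVP//B3LYP-D3(BJ)/def2-SVP gives a barrier, counted from the reactant at its lowest located minimum, that is 1.7 kcal/mol higher, in electronic energy in the gas phase. One more functional, now with a different basis set as well, and with B3LYP-D3(BJ)/def2-SVP as the reference, ωB97X-D/6-311+G(d,p)//B3LYP-D3(BJ)/def2-SVP gives a barrier, counted from the reactant at its lowest located minimum, that is 3.3 kcal/mol higher, in electronic energy in the gas phase.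

What are the heights themselves? One set of structures, the saddle point and the minima on both sides as optimised at B3LYP-D3(BJ)/def2-SVP, gives a barrier in electronic energy above the reactant at its lowest located minimum in the gas phase of 28.3 kcal/mol at B3LYP-D3(BJ)/def2-SVP, 28.5 kcal/mol at B3LYP/def2-SVP, 32.0 kcal/mol at M06-2X/def2-TZVP, 30.0 kcal/mol at ωB97M-V/def2-TZVP and 31.6 kcal/mol at ωB97X-D/6-311+G(d,p).

Now we turn to the two ends of the step, the diazirine on one side and the carbene with dinitrogen on the other. Where do they stand against each other? The calculation gives a reaction energy of 4.4 kcal/mol between the separate, relaxed molecules of the two sides, in electronic energy at B3LYP-D3(BJ)/def2-SVP in the gas phase. Beside that entry on the board we write a reaction energy of 0.7 kcal/mol between the separate, relaxed molecules of the two sides, in electronic energy at B3LYP/def2-SVP//B3LYP-D3(BJ)/def2-SVP in the gas phase. The next line carries a reaction energy of 0.9 kcal/mol between the separate, relaxed molecules of the two sides, in electronic energy at M06-2X/def2-TZVP//B3LYP-D3(BJ)/def2-SVP in the gas phase. Under it goes a reaction energy of -1.5 kcal/mol between the separate, relaxed molecules of the two sides, in electronic energy at ωB97M-V/def2-TZVP//B3LYP-D3(BJ)/def2-SVP in the gas phase. The row closes with a reaction energy of 2.2 kcal/mol between the separate, relaxed molecules of the two sides, in electronic energy at ωB97X-D/6-311+G(d,p)//B3LYP-D3(BJ)/def2-SVP in the gas phase.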